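The bonds to be made and broken in `CS[C:1](=[S:7])[O:8][c:9]1ccc(Cl)cc1>>CS[C:1]([S:7][c:9]1ccc(Cl)cc1)=[O:8]` are C9-S7, which forms, and C9-O8, which breaks. The step drawn here, read from left to right, is a 1,3 shift of an aryl group from oxygen to sulfur in O-aryl thiono compounds. The reactant `CS[C:1](=[S:7])[O:8][c:9]1ccc(Cl)cc1` has C1 as its central carbon, and three atoms stand on it: S7 by a double bond, O8 by a single bond, and the sulfur of a methylthio group by a single bond. O8 bridges C1 and C9, and C9 is a carbon of a benzene ring. A chlorine stands on the ring carbon para to C9. S7 is terminal, bonded to C1 alone. No atom carries a formal charge. S7 and O8, the two atoms between which C9 changes partner, are both attached to C1. In the product `CS[C:1](=[O:8])[S:7][c:9]1ccc(Cl)cc1`, O8 is a terminal carbonyl oxygen: O8-C1 rises to a double bond, and C1-S7 drops to a single bond, with S7 now bridging C1 and the ring. On geometries from B3LYP-D3(BJ)/def2-SVP throughout: electronic energies in the gas phase, with barriers from the reactant at its lowest located minimum. This step's barrier reads 40.7 kcal/mol at B3LYP/def2-SVP and 40.5 kcal/mol at B3LYP-D3(BJ)/def2-SVP, a move by -0.2 kcal/mol. In its class 253 steps are computed alike, median move -0.2 kcal/mol; between -0.5 kcal/mol and +0.3 kcal/mol fall eight of ten moves: this step lies inside that span. The class's median move, -0.2 kcal/mol, is slight, and the allowance is what counts; the B3LYP-D3(BJ)/def2-SVP barrier of a next step computed alike is estimated from its B3LYP/def2-SVP barrier by adding the class's median, and 0.5 kcal/mol is the allowance: the sum lay that near in eight of ten or more of the steps counted. By themselves this step's two barriers differ by 0.2 kcal/mol; the class's median added gives a sum of 40.5 kcal/mol, 0.0 kcal/mol away: within the allowance. This step does not belong to the 253 steps counted.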